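Which groups sit on the reacting atoms of `Br[C:8]#[N+:6][O-:9].C/[CH:1]=[N:3]/c1ccc(Cl)cc1>>C[C@H:1]1[O:9][N:6]=[C:8](Br)[N:3]1c1ccc(Cl)cc1`? In the nitrile oxide `[O-:9][N+:6]#[C:8]Br`, bromine is the one substituent on C8, and a triple bond joins C8 to N6. N6 carries a formal positive charge, and O9, at the end of the chain, carries a formal negative charge. In the imine `C/[CH:1]=[N:3]/c1ccc(Cl)cc1`, C1 bears a methyl group and a hydrogen, and N3 bears a phenyl ring with chlorine at the para position. A double bond joins C1 and N3.

As drawn, from left to right, this step is a 1,3-dipolar cycloaddition of a nitrile oxide to an imine.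

Which atoms of the two molecules become joined? Two bonds form. C8-N3 forms between the carbon of the nitrile oxide and the nitrogen of the imine. O9-C1 forms between the oxygen of the nitrile oxide and the carbon of the imine. At the saddle point the reacting atoms form a ring of five atoms.

What becomes of the multiple bonds already present? N3-C1 drops to a single bond. C8-N6, a triple bond as drawn in the nitrile oxide, is a double bond as drawn in the product.

What is new in the product `C[C@H:1]1[O:9][N:6]=[C:8](Br)[N:3]1c1ccc(Cl)cc1`? It contains a five-membered ring of O9, N6, C8, N3 and C1, and it carries no formal charge on N6 or O9. C8 now bears bromine, N6 and N3. N3 bears the aryl group, C1 and C8. C1 is a stereocentre that bears the methyl group, a hydrogen, O9 and N3.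

Barriers from the separated molecules, in electronic energy, in the gas phase, on geometries optimised at B3LYP-D3(BJ)/def2-SVP. This step's barrier reads 3.1 kcal/mol at B3LYP-D3(BJ)/def2-SVP and 5.6 kcal/mol at B3LYP-D3(BJ)/def2-TZVP, a move by +2.5 kcal/mol. The 50 steps of its class computed alike show +3.1 kcal/mol in the median for that change, eight of ten between +2.0 kcal/mol and +4.2 kcal/mol: this step lies inside that span. The barrier at B3LYP-D3(BJ)/def2-SVP with the class's median added came within 1.1 kcal/mol of the barrier at B3LYP-D3(BJ)/def2-TZVP in eight of ten or more of these steps: allow for as much on a next step of the class. On this step itself 3.1 kcal/mol with the median added gives 6.2 kcal/mol, 0.6 kcal/mol from the 5.6 kcal/mol at B3LYP-D3(BJ)/def2-TZVP: within that allowance; taken as it is, the barrier at B3LYP-D3(BJ)/def2-SVP misses that at B3LYP-D3(BJ)/def2-TZVP by 2.5 kcal/mol; this step is itself among the 50 steps counted.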